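`CO[C:8]1=[C:4](OC(C)=O)[C@@H:9]2CC[C@H:1]1[C:5]2=[O:7]>>CO[C:8]1=[CH:1]CC[CH:9]=[C:4]1OC(C)=O.[C-:5]#[O+:7]`

`CO[C:8]1=[C:4](C=O)[C@H:9]2CC[C@@H:1]1[C:5]2=[O:7]>>CO[C:8]1=[CH:1]CC[CH:9]=[C:4]1C=O.[C-:5]#[O+:7]`

Each of the two reactions drawn here, read from left to right, is a cheletropic loss of carbon monoxide from a cyclic ketone to a diene.

Both reactions start from the same skeleton: a bridged bicyclic ketone with a six-membered carbocycle that runs through C1, C8, C4, C9 and two methylene carbons. The carbonyl carbon C5, which bears O7, spans the bridgeheads C1 and C9. C4 and C8 carry the ring double bond, and C8 bears a methoxy group in both reactants. Two bonds break, C9-C5 and C1-C5, and C5 with O7 becomes the product carbon monoxide, as C5-O7 rises from a double to a triple bond. In the six-membered ring, C4-C8 drops to a single bond, while C9-C4 and C8-C1 each rise to a double bond. The other product is therefore a cyclohexadiene, with C1, C8, C4 and C9 as its four diene carbons in a row. The one group that is changed stands on C4. In the acetoxy member, C4 carries an acetoxy group, joined through an oxygen atom; in the formyl member, it carries a formyl group, joined through its carbon atom. C4 is an inner carbon of the diene and a direct neighbour of the bridgehead C9, which loses its bond to C5.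

At 1.0 kcal/mol or less a gap counts as too close to call; each structure is optimised at B3LYP-D3(BJ)/def2-SVP, and the harmonic frequencies are computed on it at the same level; the numbers compared are barriers at B3LYP-D3(BJ)/def2-SVP in the gas phase; the two barriers have the same kind of zero: the reactant at its lowest located minimum; a free energy here means 298.15 K and an ideal gas at 1 atm for every molecule. The barriers in electronic energy are 36.5 kcal/mol for the acetoxy member and 35.2 kcal/mol for the formyl member: the formyl member has the lower barrier, by 1.3 kcal/mol. In free energy the calculation gives 32.9 kcal/mol for the acetoxy member and 31.4 kcal/mol for the formyl member, a gap of 1.5 kcal/mol with the formyl member as the lower. With the change of the kind of energy the acetoxy member's barrier moves by -3.6 kcal/mol and the formyl member's by -3.8 kcal/mol; the gap between the two, counted as the formyl member's barrier less the acetoxy member's, changes from -1.3 kcal/mol to -1.5 kcal/mol, by 0.2 kcal/mol. Among 320 counted pairs that 264 reactions of the class form, 3.0 kcal/mol is the median size of a barrier's move and 0.3 kcal/mol that of a gap's; eight of ten gaps move by 0.8 kcal/mol or less; the order that is called in electronic energy, in 131 pairs, stands in free energy in 111, is turned round in none and is too close to call in 20; this pair is one of those counted. As for a further pair of this class, take the gap in electronic energy as the estimate of the gap in free energy, usually to within 0.8 kcal/mol; a barrier by itself moves by 3.0 kcal/mol in the median, at least twice as far as a gap (0.3 kcal/mol); the 0.8 kcal/mol comes from the spread of the gaps' moves and says nothing of the error of the harmonic treatment. This pair's own move of the gap, 0.2 kcal/mol, lies within the 0.8 kcal/mol that covers eight cases of ten; the order of the two holds, with the formyl member the lower in electronic energy as in free energy.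

How often such an estimate holds was counted on some computed cases of the class; for further cases it may hold less often.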